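At the reactant end of the path, before any bond has started to change, the two partners stand as they are drawn on the left of `O=[C:2]=[CH:4]Cl.FC[CH:9]=[O:5]>>O=[C:2]1[C@@H:4](Cl)[C@H:9](CF)[O:5]1`. The step drawn here, read from left to right, is a [2+2] cycloaddition of a ketene with a carbonyl compound to a beta-lactone.

The ketene is `O=[C:2]=[CH:4]Cl`. Its cumulated unit runs from the terminal oxygen through C2 to C4. C2 carries two double bonds, one to that oxygen and one to C4, and bears no other group. C4 carries one chlorine and one hydrogen. The carbonyl compound is `[O:5]=[CH:9]CF`, an aldehyde. Its C9 is double-bonded to O5 and bears one hydrogen and a fluoromethyl group. The chlorine thus stands directly on a reacting atom, C4, whereas the fluorine stands on the carbon next to the reacting atom C9. O5 bears nothing beyond its bond to C9.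

Four atoms take part in the change, C2 and C4 from the ketene, C9 and O5 from the aldehyde. Two bonds form, and both run between the partners. C4-C9 is a new bond from carbon to carbon: it joins the chlorine-bearing carbon of the ketene to the carbonyl carbon of the aldehyde. C2-O5 is a new bond from carbon to oxygen: it joins the central carbon of the ketene to the carbonyl oxygen. In the drawing no bond breaks outright. C4-C2 drops to a single bond, and C9-O5 drops to a single bond. The terminal oxygen on C2 stays doubly bonded to that carbon at both ends of the step.

The product is `O=[C:2]1[O:5][C@@H:9](CF)[C@@H:4]1Cl`, and it contains a four-membered ring. That ring runs from C2 through C4 and C9 to O5 and back to C2. C2 now bears the ring oxygen O5, the carbonyl oxygen and C4, and so forms the ester group of the lactone. C4 holds the chlorine and a hydrogen, and C9 holds the fluoromethyl group and a hydrogen, so the two substituents stand on neighbouring ring carbons. Each of these two carbons is drawn with a defined configuration. The drawing records the connectivity at the two ends of the step and nothing of the path between them.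

Energies are electronic, at B3LYP-D3(BJ)/def2-SVP in the gas phase, counted from the complex of the two partners; how far a bond has come means the share made of its change in Wiberg bond order between the path's two ends. This step's barrier is 20.3 kcal/mol and its reaction energy -31.1 kcal/mol. The saddle point in numbers: C4-C9 2.40 Å (bond order 0.27) and C2-O5 1.73 Å (bond order 0.47). At the saddle point the two forming bonds have come 35% of their way on the mean; its class, 342 steps computed alike, has a median of 34%, with eight of ten from 29% to 41%: this step lies inside that span. Up to a reaction energy of -30.7 kcal/mol, their median, these steps make up the more downhill half, with saddle points at a median of 32%; the other half at 36%: 4 points apart, the more downhill half the less far along, but step by step the tie is weak (a correlation of +0.33 between reaction energy and progress; under +0.50): in this class the two halves do not part clearly; this step is of the more downhill half. Beside two other classes computed alike, from the most downhill on, each with its median reaction energy and the median of how far the bonds have come at its saddle points: a Diels-Alder reaction with an alkyne as the dienophile, 78 steps: -54.9 kcal/mol, 29%; this step's class, 342 steps: -30.7 kcal/mol, 34%; a Diels-Alder reaction of an azine with an alkene, 210 steps: -7.0 kcal/mol, 42%. In this step's class the bonds have come within 7 points of the class's median in eight of ten or more of the steps: so much to allow for on a next step of the class. At the more reliable ωB97M-V/def2-TZVP the median reaction energy for the Diels-Alder reaction of an azine with an alkene would be about -13 kcal/mol in place of -7.0 kcal/mol.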